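Which bonds have to be made and broken, and what is the molecule on each side, in the step `c1ccc([C@@H:4]2[CH:5]=[CH:7][S:8]2)cc1>>c1ccc(/[CH:4]=[CH:5]/[CH:7]=[S:8])cc1`?

As drawn, from left to right, this step is a four-electron ring opening of a 2H-thiete.

S8-C4 is the bond that breaks, and no bond forms between atoms that stand unbonded in the reactant. S8-C7 rises to a double bond. C5-C4 rises to a double bond. C7-C5 drops to a single bond. The reactant is a four-membered ring of one sulfur atom and three carbon atoms, with a carbon-carbon double bond between C5 and C7 and with S8 joined to both C4 and C7. The product is an open-chain thioaldehyde, with S8 at one end of the four-atom chain and the phenyl group on C4 at the other. Beyond that phenyl group, each of C4, C5 and C7 carries one hydrogen, and S8 carries none. C4 is a stereocentre in the reactant, and the product has no stereocentre. The C4-C5 double bond of the product is drawn trans, with the phenyl group and C7 on opposite sides.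

For both reaction energies the reactant side's energy is taken off the product side's: a difference between the reactant and the product, each at its lowest located minimum; the level is B3LYP-D3(BJ)/def2-SVP in the gas phase, for geometries and harmonic frequencies too; in this class one molecule becomes another; 298.15 K, every species an ideal gas at 1 atm.

The electronic reaction energy of this step, -14.8 kcal/mol, becomes -15.2 kcal/mol in free energy: the correction amounts to -0.4 kcal/mol.

The entropy term alone comes to -0.9 kcal/mol: as many molecules leave as entered, and what changes is mostly vibration; beside the entropy term stands +0.5 kcal/mol of zero-point energy and thermal enthalpy.

Across all classes, over 14,077 computed steps in which one molecule becomes another (none larger than 26 non-hydrogen atoms), around a median of 0.0 kcal/mol, four in five of the corrections lie from -1.7 kcal/mol to +2.8 kcal/mol; for a step whose class is not counted, that gives: the electronic reaction energy as it stands, margin 2.8 kcal/mol.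

The 52 steps counted for this class have their median correction at -0.9 kcal/mol, and four in five of the corrections lie between -1.5 kcal/mol and -0.2 kcal/mol; the step told here stands inside that range.

With the class known, take 0.9 kcal/mol off a further step's electronic reaction energy to get the one in free energy, with a margin of 0.7 kcal/mol (how far that range reaches from its median); it is the correction's spread that the margin measures: how accurate the reaction energy is at this level is another matter.

This step by the coarser rule: -14.8 kcal/mol unchanged, against -15.2 kcal/mol from the calculation, a gap of 0.4 kcal/mol, inside that rule's margin of 2.8 kcal/mol.

The class's rule, worked likewise: -14.8 kcal/mol less 0.9 kcal/mol gives -15.7 kcal/mol, 0.5 kcal/mol from the computed -15.2 kcal/mol, inside the class's margin of 0.7 kcal/mol; the nearer estimate is the coarser one. B3LYP-D3(BJ)/def2-SVP puts this step's electronic reaction energy too low: on the same geometries ωB97M-V/def2-TZVP gives -7.2 kcal/mol.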